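The bonds at stake stand in `CN(C)C(=O)[C:9]1=[CH:6][CH:3]=[CH:2][C@:7]1(C)[CH:8]=O>>CN(C)C(=O)[C@@:9]1([CH:8]=O)[CH:6]=[CH:3][CH:2]=[C:7]1C`: C8-C9 forms and C8-C7 breaks. The formyl carbon C8 leaves C7, the ring carbon that also bears the methyl group, and arrives at C9, the neighbouring ring carbon that bears the dimethylamide group. The five-membered ring stays, and its drawn double bonds move: C9-C6 drops to a single bond, C3-C2 drops to a single bond, C7-C2 rises to a double bond and C6-C3 rises to a double bond. As drawn, from left to right, this step is a [1,5]-sigmatropic shift of an acyl group around a cyclopentadiene ring.

What has to be known next is the height of the barrier, and a barrier is always a barrier at some level. The saddle point, with the amide carbonyl group s-trans to the C9-C6 bond, and the minima on both sides were optimised at B3LYP-D3(BJ)/def2-SVP in the gas phase, and each other level is a single point on those geometries. How high is the barrier, then? How far does its number differ from level to level? Does the reaction energy differ as well? For what comes next, unless the sentence names something else, read every energy as electronic energy at B3LYP-D3(BJ)/def2-SVP in the gas phase and every barrier as measured from the reactant at its lowest located minimum.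

The shifts come first, counted from the geometry's own level. What is the dispersion term worth here? At B3LYP-D3(BJ)/def2-SVP, in electronic energy, the D3(BJ) dispersion term moves the barrier, counted from the reactant at its lowest located minimum, by 0.0 kcal/mol: the two values count as about the same. The next question changes the functional and keeps the basis set. Going from B3LYP-D3(BJ)/def2-SVP to ωB97X-D/def2-SVP//B3LYP-D3(BJ)/def2-SVP, in electronic energy in the gas phase, raises the barrier, counted from the reactant at its lowest located minimum, by 1.8 kcal/mol. What happens when functional and basis set both change? Going from B3LYP-D3(BJ)/def2-SVP to M06-2X/def2-TZVP//B3LYP-D3(BJ)/def2-SVP, in electronic energy in the gas phase, moves the barrier, counted from the reactant at its lowest located minimum, by 0.3 kcal/mol: the two values count as about the same. One more level of that kind remains to be asked about. Going from B3LYP-D3(BJ)/def2-SVP to PBE0-D3(BJ)/def2-TZVP//B3LYP-D3(BJ)/def2-SVP, in electronic energy in the gas phase, moves the barrier, counted from the reactant at its lowest located minimum, by 0.9 kcal/mol: the two values count as about the same.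

Those are shifts, and a shift leaves open the height itself. The calculation gives a barrier of 24.6 kcal/mol at B3LYP-D3(BJ)/def2-SVP in the gas phase, in electronic energy, above the reactant at its lowest located minimum. With the dispersion term taken away, the same geometries show a barrier of 24.6 kcal/mol at B3LYP/def2-SVP//B3LYP-D3(BJ)/def2-SVP in the gas phase, in electronic energy, above the reactant at its lowest located minimum. With the changed functional, those geometries have a barrier of 26.4 kcal/mol at ωB97X-D/def2-SVP//B3LYP-D3(BJ)/def2-SVP in the gas phase, in electronic energy, above the reactant at its lowest located minimum. Next in the same order stands a barrier of 24.9 kcal/mol at M06-2X/def2-TZVP//B3LYP-D3(BJ)/def2-SVP in the gas phase, in electronic energy, above the reactant at its lowest located minimum. Then comes a barrier of 23.7 kcal/mol at PBE0-D3(BJ)/def2-TZVP//B3LYP-D3(BJ)/def2-SVP in the gas phase, in electronic energy, above the reactant at its lowest located minimum.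

One question is left: how far apart do reactant and product lie? Taken in the same order, the computed structures yield a 3.7 kcal/mol reaction energy at B3LYP-D3(BJ)/def2-SVP in the gas phase, in electronic energy, between the reactant and the product, each at its lowest located minimum. With the dispersion term taken away, the same geometries show a 5.1 kcal/mol reaction energy at B3LYP/def2-SVP//B3LYP-D3(BJ)/def2-SVP in the gas phase, in electronic energy, between the reactant and the product, each at its lowest located minimum. With the changed functional, those geometries have a 3.1 kcal/mol reaction energy at ωB97X-D/def2-SVP//B3LYP-D3(BJ)/def2-SVP in the gas phase, in electronic energy, between the reactant and the product, each at its lowest located minimum. Next stands a 3.4 kcal/mol reaction energy at M06-2X/def2-TZVP//B3LYP-D3(BJ)/def2-SVP in the gas phase, in electronic energy, between the reactant and the product, each at its lowest located minimum. The series closes with a 3.8 kcal/mol reaction energy at PBE0-D3(BJ)/def2-TZVP//B3LYP-D3(BJ)/def2-SVP in the gas phase, in electronic energy, between the reactant and the product, each at its lowest located minimum.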